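Here is the step on the board: `CCC(=O)/[CH:5]=[S+:4]/[O-:8].CS[CH:7]=[CH2:3]>>CCC(=O)[C@@H:5]1[S:4][O:8][CH2:3][C@@H:7]1SC`. We read the left side carefully. C5 carries one hydrogen and a carbonyl group that ends in an ethyl chain, and a double bond joins C5 to S4. S4 bears a formal plus charge and O8, attached to it, a formal minus charge. On the other partner, a double bond joins C7 and C3; C7 carries the methylthio group, and C3 is a bare methylene end. On the right we find a ring of five atoms, running C5, S4, O8, C3, C7, with the carbonyl group still on C5 and the methylthio group still on C7. Two bonds form, C5-C7 and O8-C3. C5-S4 and C7-C3 each drop to a single bond.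

As drawn, from left to right, this step is a 1,3-dipolar cycloaddition of a sulfine (a thiocarbonyl oxide) to an alkene. This sulfine has two forms, and this step starts from the one with the larger group on carbon across from the oxygen; its barrier and reaction energy count from that form alone.

The saddle point we are looking at is endo, with the carbonyl group s-trans to the C5-S4 double bond, and its reacting atoms form a ring of five atoms. How high does it stand? And when we say how high, which number do we mean? We need a convention before we can answer. Unless something else is named, barriers are counted from the separated molecules and given in electronic energy, in the gas phase, at ωB97M-V/def2-TZVP//B3LYP-D3(BJ)/def2-SVP. On that footing, the calculation gives the step a 19.8 kcal/mol barrier above the separated molecules, in electronic energy at ωB97M-V/def2-TZVP//B3LYP-D3(BJ)/def2-SVP in the gas phase.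

Now we walk away from the bare electronic energy, one kind at a time. Zero-point energy comes next, and the step carries a 21.5 kcal/mol barrier above the separated molecules, in electronic energy with zero-point energy at ωB97M-V/def2-TZVP//B3LYP-D3(BJ)/def2-SVP in the gas phase. Then comes enthalpy, where the computed step has a 20.7 kcal/mol barrier above the separated molecules, in enthalpy at ωB97M-V/def2-TZVP//B3LYP-D3(BJ)/def2-SVP in the gas phase. Free energy opens with the harmonic treatment and a reference pressure, and there we write down a 35.4 kcal/mol barrier above the separated molecules, in free energy (harmonic, 1 atm) at ωB97M-V/def2-TZVP//B3LYP-D3(BJ)/def2-SVP in the gas phase. With the low modes treated after Grimme, the calculation has a 35.5 kcal/mol barrier above the separated molecules, in free energy (low modes after Grimme, 1 atm) at ωB97M-V/def2-TZVP//B3LYP-D3(BJ)/def2-SVP in the gas phase.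

One more choice remains on the board. The standard state of a free energy for dissolved species is the fixed reference concentration at which each of them is counted. Taking that reference with the harmonic treatment, we write a 33.5 kcal/mol barrier above the separated molecules, in free energy (harmonic, 1 M) at ωB97M-V/def2-TZVP//B3LYP-D3(BJ)/def2-SVP in the gas phase. With the Grimme treatment of the low modes, the entry is a 33.6 kcal/mol barrier above the separated molecules, in free energy (low modes after Grimme, 1 M) at ωB97M-V/def2-TZVP//B3LYP-D3(BJ)/def2-SVP in the gas phase. Seen from the geometry's own level, at B3LYP-D3(BJ)/def2-SVP in the gas phase, free energy (harmonic, 1 M) in place of electronic energy raises the barrier, counted from the separated molecules, by 13.7 kcal/mol.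

Now we hold the structures still and change only the method applied to them. Level after level on the same structures (the saddle point and the minima on both sides, from B3LYP-D3(BJ)/def2-SVP), the barrier in electronic energy above the separated molecules in the gas phase reads 6.4 kcal/mol at B3LYP-D3(BJ)/def2-SVP, 19.3 kcal/mol at B3LYP/6-31G(d), 11.5 kcal/mol at M06-2X/6-31G(d) and 19.8 kcal/mol at ωB97M-V/def2-TZVP. Set against the geometry's own level, in electronic energy in the gas phase, the change from B3LYP-D3(BJ)/def2-SVP to B3LYP/6-31G(d)//B3LYP-D3(BJ)/def2-SVP raises the barrier, counted from the separated molecules, by 12.9 kcal/mol. On those same structures, in electronic energy in the gas phase, the change from B3LYP-D3(BJ)/def2-SVP to M06-2X/6-31G(d)//B3LYP-D3(BJ)/def2-SVP raises the barrier, counted from the separated molecules, by 5.1 kcal/mol.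

That leaves the far end of the path, the ring on the right of the board. The step has a reaction energy of -33.7 kcal/mol between the minima at the two ends of the path, in electronic energy at B3LYP-D3(BJ)/def2-SVP in the gas phase. The calculation finds a reaction energy of -29.8 kcal/mol between the minima at the two ends of the path, in electronic energy at ωB97M-V/def2-TZVP//B3LYP-D3(BJ)/def2-SVP in the gas phase.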